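The forecaster thought of the benzene ring the moment it saw `C1(C)(C)[C@@H](CC[C@@H]([c:6]2[cH:2][c:9]([cH:10][cH:12][c:8]2O)[O:1][CH2:4][CH:5]=[CH2:7])C)O1>>[CH2:7]([C@@H:2]1[C:6](=[C:8]([CH:12]=[CH:10][C:9]1=[O:1])O)[C@@H](C)CC[C@@H]1C(C)(C)O1)[CH:5]=[CH2:4]`. This is the Claisen rearrangement of an allyl aryl ether. Let us read the board together before we go any further. On the left the ring carries the allyl ether oxygen O1 on C9, a hydroxyl group on C8, and on C6 a branched chain that ends in an epoxide. C2 is the ring carbon between C9 and C6, and it bears a hydrogen. C4 is the allyl carbon bonded to O1, and C7 is the terminal carbon of the double bond. Between the two drawings C7-C2 forms and C4-O1 breaks. O1-C9 becomes a double bond, C5-C4 rises to a double bond, and C7-C5 turns into a single bond. On the right C2 bears a hydrogen and the allyl group, and the ring is a benzene ring no longer.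

The forecaster reasoned that the ring would lose its benzene pattern in this step, and it expected that loss to set the price of the barrier. It judged that the hydroxyl group on C8 would do little for C2, since that group stands meta to it. It thought the branched chain on C6 would add some cost, since the incoming allyl terminus would come near that chain. The forecaster assumed that the remote epoxide would play no real part. The forecaster guessed a figure for the barrier from these considerations, and it guessed one length for each of the two bonds. It expected C7-C2 to be long at the transition state, since the ring carbon should resist pyramidalizing and the neighbouring alkyl group should hold the allyl terminus off. The forecaster pictured C4-O1 as clearly stretched at the saddle point.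

Now we turn to the calculation. OrbMol v2 (a neural network potential) supplied the geometries and energies. For the energies on our board, barriers count from the path's first minimum, as gas-phase electronic energy, unless noted. How high is the climb? The step comes out with a 37.4 kcal/mol barrier. The blind guess of 37.0 kcal/mol for the barrier ended up 0.4 kcal/mol too low. Beside it we write a reaction energy of 10.2 kcal/mol, from the first minimum to the last. A single starting conformer lies behind the barrier.

What does the saddle point look like? GFN2-xTB supplied the Wiberg bond orders. In the allyl part we find a bond order of 1.48 for C5-C4 in the transition state and a bond order of 1.45 for C7-C5. We look at the ring next, around C2, with a bond order of 1.20 for C9-C2 and a bond order of 1.24 for C6-C2. Around C9 we find a bond order of 1.42 for O1-C9 and a bond order of 1.19 for C9-C10. Across the ring stand a bond order of 1.61 for C10-C12 and a bond order of 1.48 for C8-C6. For the two bonds that form and break, the saddle point has a bond order of 0.37 for C7-C2 and a bond order of 0.33 for C4-O1.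

Now we come to the distances. For the forming bond the product has a C7-C2 length of 1.56 Å at the product end, and the saddle point has a C7-C2 distance of 2.13 Å in the transition state. The forecast of 2.35 Å for C7-C2 was 0.22 Å too long. Turning to the breaking bond, the reactant has a C4-O1 length of 1.43 Å at the reactant end of the path, and the saddle point has a C4-O1 distance of 2.05 Å in the transition structure. The guess of 2.20 Å for C4-O1 proved 0.15 Å too long. The potential imitates ωB97M-V/def2-TZVPD. The energy of the saddle point was lowered by three tenths of a kcal/mol, to agree with DFT on steps of this kind.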